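A: In `C/[C:9]([CH3:3])=[C:7](\c1cccc(Cl)c1)[CH:5]=[O:2]`, C9 carries two methyl groups, and C3 is one of them. C7 carries the chlorophenyl ring and the aldehyde carbon C5, which is double-bonded to O2.

B: And what does the step do with them?

A: The whole step is `C/[C:9]([CH3:3])=[C:7](\c1cccc(Cl)c1)[CH:5]=[O:2]>>C[C:9](=[CH2:3])/[C:7](c1cccc(Cl)c1)=[CH:5]\[OH:2]`. As drawn, from left to right, this step is a [1,5] sigmatropic shift of hydrogen from a methyl group, cis to the carbonyl group, to the oxygen of an enone or enal, giving a dienol.

B: Which bonds change in the chain?

A: The H3-C3 bond breaks and the H3-O2 bond forms. C3-C9 rises to a double bond, C9-C7 drops to a single bond, C7-C5 rises to a double bond, and C5-O2 drops to a single bond.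

B: What barrier would one expect from the structures alone?

A: The forecaster reasoned that the cost would lie in bending the methyl hydrogen over toward oxygen. It reasoned that bonding would be partly lost with the hydrogen between carbon and oxygen. It judged the aryl group and the other methyl group to be spectators. It expected an oxygen end to do little to ease a shift from a methyl group that it mistook for unactivated, though that group is allylic, at the γ position of the enal.

B: And the energy of the product?

A: The forecaster reasoned that the product would trade the carbonyl double bond and the H3-C3 bond for a weaker carbon-carbon double bond plus the H3-O2 bond. It expected extended conjugation with the chlorophenyl ring to compensate in part. The carbonyl form should still be preferred, and the step should run uphill.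

B: On to the calculation, then.

A: First the frame: here the level is ωB97M-V/def2-TZVP//B3LYP-D3(BJ)/def2-SVP in the gas phase, energies are told in electronic energy and a barrier is measured from the reactant at its lowest located minimum, save where something else is named. The saddle point has a barrier of 28.7 kcal/mol above the reactant at its lowest located minimum, in electronic energy at ωB97M-V/def2-TZVP//B3LYP-D3(BJ)/def2-SVP in the gas phase. The blind forecast of 40.0 kcal/mol for the barrier in electronic energy above the reactant at its lowest located minimum at ωB97M-V/def2-TZVP//B3LYP-D3(BJ)/def2-SVP in the gas phase lies 11.3 kcal/mol over the calculated value.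

B: What comes with zero-point energy?

A: With that term the calculation arrives at a barrier of 26.3 kcal/mol above the reactant at its lowest located minimum, in electronic energy with zero-point energy at ωB97M-V/def2-TZVP//B3LYP-D3(BJ)/def2-SVP in the gas phase.

B: And the enthalpy of activation?

A: The enthalpy of activation is the enthalpy of the transition state minus the enthalpy of the reactant. The step has a barrier of 25.5 kcal/mol above the reactant at its lowest located minimum, in enthalpy at ωB97M-V/def2-TZVP//B3LYP-D3(BJ)/def2-SVP in the gas phase.

B: Free energy next?

A: The harmonic treatment yields a barrier of 27.3 kcal/mol above the reactant at its lowest located minimum, in free energy (harmonic, 1 atm) at ωB97M-V/def2-TZVP//B3LYP-D3(BJ)/def2-SVP in the gas phase.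

B: And the low modes?

A: Treated after Grimme, they give a barrier of 27.0 kcal/mol above the reactant at its lowest located minimum, in free energy (low modes after Grimme, 1 atm) at ωB97M-V/def2-TZVP//B3LYP-D3(BJ)/def2-SVP in the gas phase.

B: What about the other standard state?

A: The harmonic treatment comes to a barrier of 27.3 kcal/mol above the reactant at its lowest located minimum, in free energy (harmonic, 1 M) at ωB97M-V/def2-TZVP//B3LYP-D3(BJ)/def2-SVP in the gas phase. The treatment after Grimme comes to a barrier of 27.0 kcal/mol above the reactant at its lowest located minimum, in free energy (low modes after Grimme, 1 M) at ωB97M-V/def2-TZVP//B3LYP-D3(BJ)/def2-SVP in the gas phase.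

B: Does the starting point of the count matter?

A: The path has a zero of its own, with a barrier of 28.6 kcal/mol above the minimum at the reactant end of the path, in electronic energy at ωB97M-V/def2-TZVP//B3LYP-D3(BJ)/def2-SVP in the gas phase.

B: Where does the step lead?

A: The path shows a 6.8 kcal/mol reaction energy between the minima at the two ends of the path, in electronic energy at ωB97M-V/def2-TZVP//B3LYP-D3(BJ)/def2-SVP in the gas phase. It also has a 7.9 kcal/mol reaction energy between the minima at the two ends of the path, in electronic energy at B3LYP-D3(BJ)/def2-SVP in the gas phase. The step shows a 6.9 kcal/mol reaction energy between the reactant and the product, each at its lowest located minimum, in electronic energy at ωB97M-V/def2-TZVP//B3LYP-D3(BJ)/def2-SVP in the gas phase. The blind forecast of 10.0 kcal/mol for the reaction energy in electronic energy between the reactant and the product, each at its lowest located minimum at ωB97M-V/def2-TZVP//B3LYP-D3(BJ)/def2-SVP in the gas phase lies 3.1 kcal/mol over the calculated value.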